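`C[N+:7](=[CH2:8])[N-:9]C(=O)C(F)(F)F.CO[C:2](C)=[CH2:3]>>CO[C@@:2]1(C)[CH2:8][N:7](C)[N:9](C(=O)C(F)(F)F)[CH2:3]1`

`C[N+:7](=[CH2:8])[N-:9]C(=O)C(F)(F)F.C[C:2](CO)=[CH2:3]>>C[N:7]1[CH2:8][C@@:2](C)(CO)[CH2:3][N:9]1C(=O)C(F)(F)F`

Each of the two reactions drawn here, read from left to right, is a 1,3-dipolar cycloaddition of an azomethine imine to an alkene.

The azomethine imine is the same in both reactions. Its central atom N7 carries a methyl group and a positive formal charge and is double-bonded to the methylene carbon C8. N7 is also bonded to N9, which carries a negative formal charge and a trifluoroacetyl group. The methoxy member and the hydroxymethyl member also share the alkene's framework: C2 is double-bonded to the methylene carbon C3 and carries a methyl group.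

In both reactions, two bonds form: C8-C2 and N9-C3. C8-N7 drops to a single bond, and C2-C3 drops to a single bond. Every pair of atoms bonded in the reactants stays bonded in the product.

The one group that is changed stands on C2, an atom at which a new bond forms. In the methoxy member, C2 carries a methoxy group, attached through its oxygen atom. In the hydroxymethyl member, C2 carries a hydroxymethyl group, attached through its carbon atom, with the hydroxyl group one atom further from C2.

Each product is a saturated five-membered ring holding two adjacent nitrogen atoms and three carbon atoms. The ring runs N7, C8, C2, C3, N9 and back to N7. In each product, N7 and N9 are formally neutral, and C2 bears the methyl group and the changed group.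

No lower barrier is named where the two lie within 1.0 kcal/mol; the level B3LYP-D3(BJ)/def2-SVP and the gas phase apply to every barrier here; each structure is optimised at B3LYP-D3(BJ)/def2-SVP, and the harmonic frequencies are computed on it at the same level; both members' barriers are counted from the separated molecules; 298.15 K and 1 atm, ideal gas, are the conditions of the free energies; the free energy, unlike the electronic energy, counts that two separate molecules give up free motion to reach one saddle point.

In electronic energy the calculation gives 13.2 kcal/mol for the methoxy member and 6.0 kcal/mol for the hydroxymethyl member; the gap is 7.2 kcal/mol, and the lower barrier is the hydroxymethyl member's.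

For the methoxy member the barrier in free energy is 28.0 kcal/mol, for the hydroxymethyl member it is 22.0 kcal/mol: the two lie 6.0 kcal/mol apart, and the hydroxymethyl member has the lower barrier.

With the change of the kind of energy the methoxy member's barrier moves by +14.8 kcal/mol and the hydroxymethyl member's by +16.0 kcal/mol; with its sign, as the hydroxymethyl member's barrier less the methoxy member's, the gap reads -7.2 kcal/mol and then -6.0 kcal/mol: a move of 1.2 kcal/mol.

With 66 pairs of 96 reactions of this class counted, a gap moves by 0.5 kcal/mol in the median where a barrier moves by 15.1 kcal/mol (sizes alone), and by 1.0 kcal/mol or less in eight pairs of ten; of the 42 pairs whose gap is called in electronic energy, the order in free energy is the same in 38, the reverse in none and too close to call in 4; this pair is among those counted.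

As for a further pair of this class, the gap in free energy is estimated as the gap in electronic energy, plus or minus 1.0 kcal/mol in eight cases of ten; a barrier by itself moves by 15.1 kcal/mol in the median, at least twice as far as a gap (0.5 kcal/mol); these numbers leave aside how near the harmonic treatment comes to the truth.

The gap of this pair moves by 1.2 kcal/mol, which lies beyond the 1.0 kcal/mol that covers eight cases of ten; the hydroxymethyl member has the lower barrier in electronic energy and in free energy alike: the order holds.

How often such an estimate holds was counted on some computed cases of the class; for further cases it may hold less often.

On the same geometries the more reliable ωB97M-V/def2-TZVP gives electronic barriers of 20.2 kcal/mol for the methoxy member and 14.3 kcal/mol for the hydroxymethyl member.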